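`C1CC1[C:9]([CH:7]=[CH2:2])=[CH2:8].C[N:1]=[O:3]`

One thing changes between our two reactions: the group on C9. We write the cyclopropyl member's diene as `C=CC(=C)C1CC1` and the methoxy member's diene as `C=CC(=C)OC`, and both meet the same partner, `CN=O`. Let us follow the labelled atoms through the cyclopropyl case, `C1CC1[C:9]([CH:7]=[CH2:2])=[CH2:8].C[N:1]=[O:3]>>C[N:1]1[CH2:8][C:9](C2CC2)=[CH:7][CH2:2][O:3]1`, and then through the methoxy case, `CO[C:9]([CH:7]=[CH2:2])=[CH2:8].C[N:1]=[O:3]>>CO[C:9]1=[CH:7][CH2:2][O:3][N:1](C)[CH2:8]1`.

Two bonds form, C8-N1 and C2-O3, and the product holds a six-membered ring. C9-C7 rises to a double bond, while C8-C9, C7-C2 and N1-O3 each drop to a single bond. C9 gains no new partner of its own, but it stands right next to C8, an atom that does. The varied group therefore sits one atom away from a new bond and on the diene chain itself.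

That leaves us with some open questions. How high is the barrier with each group? Which new bond has come further at each transition state? Where does each step end?

We need a common footing for the energies: unless something else is named, an energy here is an electronic energy at ωB97M-V/def2-TZVP on geometries from B3LYP-D3(BJ)/def2-SVP in the gas phase, and a barrier is counted from the separated molecules. Going across the pair, from the methoxy member to the cyclopropyl member the barrier in electronic energy above the separated molecules at ωB97M-V/def2-TZVP//B3LYP-D3(BJ)/def2-SVP in the gas phase goes down by 2.6 kcal/mol, from 15.1 kcal/mol to 12.5 kcal/mol.

Now we look at each transition state, and we take C8-N1 as our starting point, with C9 beside it, then C2-O3 at the other end of the diene. For the bonds, the bond orders are of Wiberg's kind, in the IAO basis, at B3LYP-D3(BJ)/def2-SVP. Which of the two has come further? Here, at the transition state of the cyclopropyl member, C2-O3 is less advanced than C8-N1, and at the transition state of the methoxy member, C2-O3 is less advanced than C8-N1.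

We set the two members side by side, and the two members are about the same in the mean share of their change in bond order that the two forming bonds have made, the share of its change in bond order that C8-N1 has made, the share of its change in bond order that C2-O3 has made and the synchronicity, all at the transition state. As for the place of the saddle point on the path, the transition state is early in both members.

What about the far end of the step, the finished ring? There, the reaction energy in electronic energy between the separate, relaxed molecules of the two sides at ωB97M-V/def2-TZVP//B3LYP-D3(BJ)/def2-SVP in the gas phase for the methoxy member, -35.2 kcal/mol, and that for the cyclopropyl member, -36.1 kcal/mol, are about the same.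

We return to the barriers once more, and the barrier in electronic energy above the separated molecules at B3LYP-D3(BJ)/def2-SVP in the gas phase for the methoxy member, 5.0 kcal/mol, is higher than that for the cyclopropyl member, 2.8 kcal/mol.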